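Start with the groups on the atoms that must react. The nitrile ylide `C[C:5]#[N+:7][CH2-:4]` has two carbon ends around N7: C4 is a plain methylene end, and C5 carries a methyl group. The alkyne `O=[N+]([O-])c1ccc([C:1]#[CH:3])cc1` has two different ends as well: C1 carries the nitrophenyl ring, and C3 carries a single hydrogen. Each molecule thus brings one substituted carbon and one unsubstituted carbon, and they can meet in two ways.

In the substituted carbon at substituted carbon path, `C[C:5]#[N+:7][CH2-:4].O=[N+]([O-])c1ccc([C:1]#[CH:3])cc1>>C[C:5]1=[N:7][CH2:4][CH:3]=[C:1]1c1ccc([N+](=O)[O-])cc1`, C5 bonds to C1 and C4 bonds to C3. In the substituted carbon at unsubstituted carbon path, `C[C:5]#[N+:7][CH2-:4].O=[N+]([O-])c1ccc([C:1]#[CH:3])cc1>>C[C:5]1=[N:7][CH2:4][C:1](c2ccc([N+](=O)[O-])cc2)=[CH:3]1`, C5 bonds to C3 and C4 bonds to C1. Two new bonds form on each path. The products are `C[C:5]1=[N:7][CH2:4][CH:3]=[C:1]1c1ccc([N+](=O)[O-])cc1` and `C[C:5]1=[N:7][CH2:4][C:1](c2ccc([N+](=O)[O-])cc2)=[CH:3]1`, each with a five-membered ring holding one nitrogen. C1-C3 is a triple bond in the alkyne and a double bond in both rings, and C5-N7 likewise goes from a triple bond in the ylide to a double bond in both rings. The drawings differ in where the two groups end up: in the one ring the methyl group and the nitrophenyl ring stand on neighbouring carbons, and in the other ring C3 lies between them.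

The forecaster pictured C5 as the carbene-like, electron-rich end of the bent ylide. The forecaster reasoned that the nitrophenyl group would polarise the triple bond through conjugation. It judged that C3 would be the most electron-deficient and most accessible carbon of the alkyne. The forecaster argued that joining C5 to C1 would bring two substituted centers together and pair the two less reactive ends. It thought that joining C5 to C3 would bring the most electron-rich carbon onto the most electrophilic one. The forecaster expected that the substituted carbon at unsubstituted carbon path would have the lower barrier.

Unless the sentence names something else, read every energy as electronic energy at ωB97M-V/def2-TZVP on geometries from B3LYP-D3(BJ)/def2-SVP in the gas phase and every barrier as measured from the separated molecules. On the two barriers, the blind forecast that the substituted carbon at unsubstituted carbon path would have the lower barrier does not hold: the barrier in electronic energy above the separated molecules at ωB97M-V/def2-TZVP//B3LYP-D3(BJ)/def2-SVP in the gas phase on the substituted carbon at substituted carbon path, 5.2 kcal/mol, and that on the substituted carbon at unsubstituted carbon path, 5.8 kcal/mol, are about the same.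

With the heights in hand, the next question is how the two saddle points are built. By bond order is meant the Wiberg bond order in the IAO basis, at B3LYP-D3(BJ)/def2-SVP. Begin with the path that joins C5 to C1. C4-C3 at the transition state of the substituted carbon at substituted carbon path, 2.43 Å, is shorter than C5-C1, 2.58 Å. In bond order, C5-C1 stands at 12% of its change in bond order at the transition state of the substituted carbon at substituted carbon path, and C4-C3 stands at 22% of its change in bond order.

Now take the path that joins C5 to C3. C4-C1 at the transition state of the substituted carbon at unsubstituted carbon path, 2.79 Å, is longer than C5-C3, 2.32 Å. Here too the bond orders can be read bond by bond: C5-C3 stands at 21% of its change in bond order at the transition state of the substituted carbon at unsubstituted carbon path, and C4-C1 stands at 11% of its change in bond order. As for where the saddle point sits along each path, the transition state is early in both paths.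

Back to the heights, set side by side: the barrier in electronic energy above the separated molecules at ωB97M-V/def2-TZVP//B3LYP-D3(BJ)/def2-SVP in the gas phase of the substituted carbon at unsubstituted carbon path and that of the substituted carbon at substituted carbon path lie 0.6 kcal/mol apart, which counts as about the same. The substituted carbon at substituted carbon path and the substituted carbon at unsubstituted carbon path lie too close to name a winner. A second pair of barriers stands beside these: the barrier in electronic energy above the separated molecules at B3LYP-D3(BJ)/def2-SVP in the gas phase on the substituted carbon at substituted carbon path, 1.2 kcal/mol, and that on the substituted carbon at unsubstituted carbon path, 1.1 kcal/mol, are about the same. For the two ring products, the reaction energy in electronic energy between the separate, relaxed molecules of the two sides at ωB97M-V/def2-TZVP//B3LYP-D3(BJ)/def2-SVP in the gas phase on the substituted carbon at substituted carbon path, -96.6 kcal/mol, is higher than that on the substituted carbon at unsubstituted carbon path, -98.0 kcal/mol.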